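Take the reaction as drawn, `CC[C@@H:5]([CH2:4][CH:9]=[CH2:8])[CH:3]=[CH2:2]>>CC/[CH:5]=[CH:3]/[CH2:2][CH2:8][CH:9]=[CH2:4]`, and start with what sits on the reacting atoms. C5 is the stereocentre of the reactant: it carries a hydrogen, an ethyl group, the vinyl group made of C3 and C2, and the methylene carbon C4. C4 is bonded to C9, and C9 is double-bonded to C8, so you meet a second vinyl group there.

What do you have when you walk along these atoms? Count them with me: C2, C3, C5, C4, C9, C8. That is a chain of six carbons with a double bond at each end and the single bond C4-C5 in the middle. C2 and C8 are methylene ends, and C3 and C9 each bear one hydrogen besides their chain bonds. The ethyl group is the one substituent on the chain, and it stands on C5, an atom of the middle bond.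

What has to happen? C8-C2 forms, and the two chain ends are joined. C4-C5 breaks. C9-C4 rises to a double bond, and C5-C3 rises to a double bond. C8-C9 drops to a single bond, and C3-C2 drops to a single bond. These six changes belong to the same step, and the reactant and the product are both open chains, with no ring as drawn.

What do you find in the product? C5 is a carbon of a double bond there, drawn trans, with the ethyl group and C2 on opposite sides, and the stereocentre is gone. C4 is now a terminal methylene, and C2 and C8 are neighbouring methylene carbons inside the chain.

In the calculation, the reacting atoms form a ring of six atoms at the saddle point, in the shape of a boat. So how high is the barrier of this step?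

Each number in a solvent rests on single points at the gas-phase geometries, in electronic energy at B3LYP-D3(BJ)/def2-SVP, and is set against the gas phase; the barrier is counted from the minimum at the reactant end of the path; up to 0.5 kcal/mol counts as about the same. For this step the calculation gives a barrier of 39.0 kcal/mol in the gas phase. In the conductor-like model acetonitrile lowers the barrier by 0.1 kcal/mol and toluene leaves it unchanged to the tenth of a kcal/mol: both count as about the same as in the gas phase. In SMD acetonitrile lowers the barrier by 0.5 kcal/mol and toluene lowers it by 0.4 kcal/mol: both count as about the same as in the gas phase. Which of the two continuum models is used, the conductor-like one or SMD, moves the barrier by no more than 0.5 kcal/mol for either solvent. The charges are IAO charges. The labelled atoms are, as drawn, the six chain carbons C2, C3, C5, C4, C9 and C8, and at them C8-C2 forms, C4-C5 breaks, C9-C4 and C5-C3 each rise to a double bond, and C8-C9 and C3-C2 each drop to a single bond. The labelled atoms bear about as much charge, whatever its sign, at the transition state as at the reactant end of the path. In every 100 steps computed alike whose labelled atoms bear about as much charge, signs aside, at the transition state, acetonitrile in the conductor-like model lowers the barrier in 48, raises it in 17 and leaves it about the same in 35: this step belongs to the 35 with about the same barrier; in SMD acetonitrile leaves this step's barrier about the same. For steps of this kind the more reliable ωB97M-V/def2-TZVP puts the gas-phase barrier about 7 kcal/mol higher than B3LYP-D3(BJ)/def2-SVP does, which would make it about 46 kcal/mol for this step.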